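Two reactions stand side by side, taken strictly as drawn: the first reaction, `C[CH:1](C)[C:7](O)(C#N)[OH:4]>>N#C[C:7](O)=[O:4].C[CH2:1]C`, and the second reaction, `[H]/N=[C:3](/[NH:12][CH3:9])[N:11](C)O>>C[N:11](O)[CH3:9].N=[C:3]=[NH:12]`. Between the diol that gives propane and the hydroxyguanidine that gives a carbodiimide, which has the higher barrier, and what becomes of the gap between them on the way from electronic energy to free energy?

Take nothing on trust and begin with the first reaction, atom by atom. The central carbon of its starting molecule, C7, carries four groups: two hydroxy groups, a cyano group and an isopropyl group. The carbon of the isopropyl group that is bound to C7 is C1, and it bears two methyl groups and one hydrogen of its own. The labels pick out one of the two hydroxy groups: its oxygen is O4 and its hydrogen is H4. The other hydroxy group and the cyano group carry no labels, and they stay on C7 from start to end. Now compare the two sides of the arrow, bond by bond. The H4-O4 bond breaks. The C1-H4 bond forms. The C1-C7 bond breaks. C7-O4 rises to a double bond. Check the result against the right-hand side: C7 now bears the cyano group, the unlabelled hydroxy group and the doubly bound O4, a carboxylic acid with a cyano group on its carbon. The isopropyl fragment has taken up H4 at C1, and that is propane. At the end there is a carbon-oxygen double bond at C7 and a new carbon-hydrogen bond at C1, and the carbon-carbon bond that joined the two fragments is gone. The reacting atoms C1, H4, O4 and C7 form a ring of four atoms at the saddle point.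

The second reaction gets the same treatment. Its starting molecule is a guanidine with a hydroxy group: the central carbon, C3, is bound to three nitrogens. One is an unlabelled imine nitrogen with its hydrogen, double-bonded to C3. Another, N12, bears one hydrogen and the methyl carbon C9. The remaining one, N11, bears a methyl group and a hydroxy group. Across the arrow, the C9-N12 bond breaks. The C9-N11 bond forms. The N11-C3 bond breaks. N12-C3 rises to a double bond. On the right-hand side, C3 stands between two double bonds to nitrogen, each nitrogen with its hydrogen, and that is the carbodiimide. N11 now holds two methyl groups and its hydroxy group, a hydroxylamine. C9 has passed from one nitrogen to another with its three hydrogens still on it. The reacting atoms C9, N11, C3 and N12 form a ring of four atoms at the saddle point.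

Now lay the two accounts next to each other. In each, one bond forms, two bonds break and one bond rises to a double bond, and the reacting atoms close a ring of the same size. In each, a central carbon ends doubly bound to a heteroatom that it already held. The travelling atom is one place where they part: a hydrogen in the diol, the carbon of a methyl group in the guanidine. They part elsewhere too. The diol has oxygen and a cyano group around its central carbon, the guanidine has nitrogen on all three sides. An oxygen-hydrogen bond and a carbon-carbon bond break in the diol, two carbon-nitrogen bonds in the guanidine. Hydrogen in the diol sits on the two methyl groups, on C1 and on both hydroxy groups. Hydrogen in the guanidine sits on the imine nitrogen, on N12, on both methyl groups and on the hydroxy group.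

With the diol and the hydroxyguanidine set beside each other, one or more of the bonds that form or break in the first reaction end at a hydrogen atom, in the second reaction none does; both start from one molecule and end as more than one; the two are paired because their electronic barriers lie within 5.0 kcal/mol, their heavy atoms within three, they share no molecule and are not of one class.

The level is ωB97M-V/def2-TZVP on geometries from B3LYP-D3(BJ)/def2-SVP in the gas phase throughout; each barrier is counted from the minimum at the reactant end of the path. A frequency calculation at B3LYP-D3(BJ)/def2-SVP gives the zero-point and thermal terms; the temperature is 298.15 K.

For the first reaction, in kcal/mol: 83.8 in electronic energy, 78.9 with zero-point energy, 78.8 as an enthalpy, 78.5 as a free energy (harmonic, 1 atm), 78.8 as a free energy (low modes after Grimme, 1 M).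

The second reaction's barrier in kcal/mol: electronic energy 85.6; with zero-point energy 82.3; enthalpy 82.4; free energy (harmonic, 1 atm) 82.4; free energy (low modes after Grimme, 1 M) 82.4.

From 1 atm to 1 M neither free-energy barrier moves: in each reaction one species becomes one saddle point. The low modes' treatment after Grimme moves the first reaction's barrier by about +0.4 and the second's by about 0.0 kcal/mol in the last step, apart from the standard state.

In electronic energy the second reaction's barrier is the higher by 1.8 kcal/mol, in free energy (low modes after Grimme, 1 M) by 3.6 kcal/mol: the gap has grown by 1.8 kcal/mol. Zero-point energy changes the first reaction's barrier less the second's by -1.6, the step to enthalpy by -0.2, the step to free energy by -0.3 and the last step by +0.3 kcal/mol; a plus raises the first reaction's barrier against the second's. No other step moves the gap as far as zero-point energy does; that step leads in 81 of every 100 pairs of this kind (a hydrogen at the changing bonds in one reaction alone; both from one molecule to more than one) chosen as this one is, computed alike, in which one step leads at all. Adding zero-point energy moves the first reaction's barrier by -4.9 and the second reaction's by -3.3 kcal/mol: the first reaction's step is the lower.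

In the diol, the H4-O4 bond sits in a hydroxy group on C7. Counted off the drawings, the first reaction has nine bonds to hydrogen at its start and the second nine. The first reaction has nine modes above 2,500 cm-1 in the reactant and eight at the saddle point; the second has nine and nine; in both the first count equals the number of bonds to hydrogen atoms; in the first reaction one bond to hydrogen breaks, H4-O4, and one such mode is missing at the saddle point; in the second reaction none breaks and none is missing. The first reaction's zero-point step has -6.0 from the modes above 2,500 cm-1 and +1.1 kcal/mol from all other modes together, the second's +0.2 and -3.5 kcal/mol: the part of the modes above 2,500 cm-1 is the lower in the first reaction. As in 82 of 100 pairs of this kind, the reaction with a hydrogen among the atoms whose bonds form or break has the lower zero-point step; this share is counted over all pairs of the kind, and asks only which zero-point step is the lower. The modes above 2,500 cm-1 are the stretches of the bonds to hydrogen; in the first reaction the hydrogen whose bond breaks has no such stretch at the saddle point, and that stretch's zero-point energy comes off the barrier; the modes above 2,500 cm-1 put 6.2 kcal/mol between the two zero-point steps, and all other modes together close 4.6 kcal/mol of that gap again.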